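A: Start from the drawing, `C[CH:1](C)[C:3](C)(C)[CH:5]=O`. C1 carries two methyl groups and H1. Its neighbour C3 carries two methyl groups and the formyl carbon C5, and so has no hydrogen of its own.

B: And the products?

A: `C[C:1](C)=[C:3](C)C` and `[CH2:5]=O`. C5-H1 forms, C1-H1 breaks, C3-C5 breaks, and C3-C1 rises to a double bond. The hydrogen goes to the formyl carbon and not to the oxygen, so the reacting atoms C1, C3, C5 and H1 close a ring of four atoms at the transition state.

B: What would one say from the structures alone?

A: There is a blind forecast. The forecaster reasoned that a hydrogen transfer through four centres coupled to carbon-carbon cleavage is poorly stabilised, so the barrier should be very high. It reasoned that the tetrasubstituted alkene among the products should take something off that barrier.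

B: And the position of the saddle point?

A: The forecaster judged the product side to be the costlier one, so it expected a late transition state that would look like a pair of separating fragments.

B: Which bond did it send off at the start?

A: The forecaster thought the bond from the quaternary carbon to the formyl carbon was the weakest participant. It reasoned that stretching it would build tertiary character at C3, supported by the methyl groups. The forecaster saw no special activation for the hydrogen at C1. The carbon-carbon bond was expected to lengthen first, and the hydrogen transfer should come once the formyl fragment was in reach. The path would then behave like two consecutive stages.

B: Then let us walk the path. Conventions, please.

A: Two of them: energies are given in electronic energy at B3LYP-D3(BJ)/def2-SVP in the gas phase, unless something else is named, and a barrier is counted from the minimum at the reactant end of the path. Also, bond orders are Wiberg bond orders in the IAO basis.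

B: Where does the top of the path lie among the bond changes?

A: The calculation finds that the transition state lies at 44% of the stretch of the path in which the bonds change. Look at where H1 stands between its two carbons there, and at the bond to the formyl carbon: at 44% of the stretch of the path in which the bonds change the electronic energy at B3LYP-D3(BJ)/def2-SVP in the gas phase is 65.5 kcal/mol above the minimum at the reactant end of the path, with C5-H1 at 1.23 Å (bond order 0.67), C1-H1 at 1.73 Å (0.19), C3-C5 at 1.69 Å (0.71).

B: So which bonds have the say at that point?

A: At the transition state, C5-H1 is further along than C3-C5, and at the transition state, C1-H1 is further along than C3-C5.

B: What of the position, then?

A: The blind forecast that the transition state would be late does not hold: judged by how far the bond changes have come, the transition state is central.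

B: Beyond the top, what remains to watch is the carbon-carbon bond.

A: Yes, with H1 now on its new carbon: at 77% of the stretch of the path in which the bonds change the electronic energy at B3LYP-D3(BJ)/def2-SVP in the gas phase is 48.0 kcal/mol above the minimum at the reactant end of the path, with C5-H1 at 1.12 Å (bond order 0.89), C1-H1 at 2.18 Å (0.01), C3-C5 at 1.99 Å (0.31).

B: Can the sequence be pinned to halfway marks?

A: For the cleaving carbon-carbon bond, C3-C5 reaches half of its change at 61% of the stretch of the path in which the bonds change; for the new bond to hydrogen, C5-H1 reaches half of its change at 35% of that stretch. As to the sequence, the blind forecast that C3-C5 would change before C5-H1 along the path does not hold: along the path C3-C5 lags behind C5-H1.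

B: And the number of stages?

A: On the shape of the path, the forecast that the path would run in two stages does not hold: the path runs in one stage.

B: How high is the climb?

A: The path's own top corresponds to a 65.5 kcal/mol barrier in electronic energy above the minimum at the reactant end of the path at B3LYP-D3(BJ)/def2-SVP in the gas phase. A single-point energy on the same geometries gives a 69.1 kcal/mol barrier in electronic energy above the minimum at the reactant end of the path at ωB97M-V/def2-TZVP//B3LYP-D3(BJ)/def2-SVP in the gas phase.

B: And against the height named beforehand?

A: For the height, the blind forecast of 72.0 kcal/mol for the barrier in electronic energy above the minimum at the reactant end of the path at B3LYP-D3(BJ)/def2-SVP in the gas phase lies 6.5 kcal/mol over the calculated value.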